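Of the four bonds that change in this step, which stay behind at the transition state? The reaction as drawn is `COC[Se:2]C.CC(C)[C:9](=[O:4])[O:6][OH:5]>>COC[Se@:2](C)=[O:5].CC(C)[C:9]([OH:4])=[O:6]`. As drawn, from left to right, this step is an oxidation of a selenide to the selenoxide by a peracid. Partner A is `COC[Se:2]C`, which bears Se2, and partner B is `CC(C)[C:9](=[O:4])[O:6][OH:5]`, which bears H5, O4, O5, O6 and C9.

Se2 holds two carbon substituents, a methyl group and a methoxymethyl group, and keeps both in the product, where O5 is drawn doubly bonded to it. In partner B, C9 carries an isopropyl group, which stays untouched, along with the doubly bonded O4 and the peroxide chain O6, O5, H5. Two bonds form, Se2-O5 and H5-O4. Two bonds break, O5-H5 and O5-O6. Three of these four bonds meet at O5, and H5 has to cross from O5 to O4 within the same step. As drawn, O6-C9 rises to a double bond and C9-O4 drops to a single bond.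

This leaves several questions open. Does H5 travel while O5 attaches to Se2, or does it wait? Which partner gives up electrons? What does it cost to bend each partner into shape, and how high is the barrier?

The path runs in one stage. The optimised structure has 2.35 Å for Se2-O5 and 1.75 Å for H5-O4 and 0.99 Å for O5-H5 and 1.76 Å for O5-O6 at the transition state. The two ends of the path offer points of reference, with O5-O6 measuring 1.43 Å at the reactant end of the path on one side and Se2-O5 measuring 1.69 Å at the product end of the path on the other.

Judging how far each bond has come calls for a common measure. Bond orders are Wiberg bond orders in the IAO basis and charges are IAO charges, at B3LYP-D3(BJ)/def2-SVP. On this measure, Se2-O5 has covered 32% of the way to its product bond order at the transition state, and O5-O6 has covered 40% of the way to its product bond order. For the two bonds to H5, H5-O4 has covered 9% of the way to its product bond order, and O5-H5 has covered 1% of the way to its product bond order. Along the path O5-H5 lags behind O5-O6, and along the path H5-O4 lags behind Se2-O5. Along the path H5-O4 and O5-H5 change together. On average the four forming and breaking bonds stand at 21% of their change in bond order at the transition state, and the saddle point is early.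

The direction of electron flow comes from the charges on the two partners. Partner A has given up 0.37 e of charge at the transition state, and partner B has taken up 0.37 e of charge at the transition state.

The energies remain. Unless something else is named, an energy here is an enthalpy at ωB97M-V/def2-TZVP on geometries from B3LYP-D3(BJ)/def2-SVP in the gas phase and a barrier is counted from the separated molecules. For this step the calculation gives a barrier that comes to 14.8 kcal/mol in enthalpy above the separated molecules at ωB97M-V/def2-TZVP//B3LYP-D3(BJ)/def2-SVP in the gas phase. Resolved by partner, the 4.6 kcal/mol of electronic energy to distort partner A, the 18.4 kcal/mol of electronic energy to distort partner B and the electronic interaction energy of -20.3 kcal/mol between them add up to the barrier of 2.7 kcal/mol in electronic energy above the separated molecules at B3LYP-D3(BJ)/def2-SVP in the gas phase. In the calculation, the step closes with a reaction energy of -27.8 kcal/mol in enthalpy between the separate, relaxed molecules of the two sides at ωB97M-V/def2-TZVP//B3LYP-D3(BJ)/def2-SVP in the gas phase.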